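Start with the groups on the reacting atoms in `COC(=O)[c:3]1o[cH:1][cH:4][cH:6]1.CCC[CH:9]=[O:8]>>CCC[C@@H:9]1[C@@:3]2(C(=O)OC)O[C@H:1]([CH:4]=[CH:6]2)[O:8]1`. C3 carries the ester group and is bonded to the ring oxygen. C1 carries one hydrogen and is bonded to that same oxygen. C9 of the aldehyde carries the propyl chain and is doubly bonded to O8. Which bonds change? Two bonds form, C3-C9 and C1-O8, and C9-O8 drops to a single bond. In the ring, C3-C6 and C4-C1 drop to single bonds, and C6-C4 rises to a double bond. As drawn, from left to right, this step is a hetero-Diels-Alder reaction of a diene with a heterodienophile.

How high should you expect the climb to be? The forecaster reasoned that the ester group would leave the diene electron poor. It judged the aldehyde to be an electron-poor partner as well. The forecaster expected a weak orbital interaction between such poorly matched partners. And where should the step end? The forecaster reasoned that the five-membered ring would surrender its stabilization. It expected the carbonyl pi bond to be traded for two new sigma bonds. It also expected the bridged product to pay a price at the quaternary bridgehead C3. The forecaster judged the two sides to be nearly balanced, with the balance tipping slightly toward the product.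

Now you can put numbers on the climb. The level is ωB97M-V/def2-TZVP//B3LYP-D3(BJ)/def2-SVP in the gas phase, the energies are given in electronic energy and a barrier is counted from the separated molecules, unless something else is named. The saddle point stands at a 25.7 kcal/mol barrier in electronic energy above the separated molecules at ωB97M-V/def2-TZVP//B3LYP-D3(BJ)/def2-SVP in the gas phase. The blind forecast of 30.0 kcal/mol for the barrier in electronic energy above the separated molecules at ωB97M-V/def2-TZVP//B3LYP-D3(BJ)/def2-SVP in the gas phase proved 4.3 kcal/mol too high.

What happens as you go from one kind of energy to the next? With zero-point energy you arrive at a 27.5 kcal/mol barrier in electronic energy with zero-point energy above the separated molecules at ωB97M-V/def2-TZVP//B3LYP-D3(BJ)/def2-SVP in the gas phase. Turn to enthalpy, and the calculation has a 26.6 kcal/mol barrier in enthalpy above the separated molecules at ωB97M-V/def2-TZVP//B3LYP-D3(BJ)/def2-SVP in the gas phase. The free energy of activation is the free-energy difference between the transition state and the separated reactants, the quantity that enters the rate constant. For this step you find a 41.0 kcal/mol barrier in free energy (harmonic, 1 atm) above the separated molecules at ωB97M-V/def2-TZVP//B3LYP-D3(BJ)/def2-SVP in the gas phase. Treat the low modes after Grimme, and you have a 41.7 kcal/mol barrier in free energy (low modes after Grimme, 1 atm) above the separated molecules at ωB97M-V/def2-TZVP//B3LYP-D3(BJ)/def2-SVP in the gas phase. What about the standard state? Its change gives a 39.1 kcal/mol barrier in free energy (harmonic, 1 M) above the separated molecules at ωB97M-V/def2-TZVP//B3LYP-D3(BJ)/def2-SVP in the gas phase. The Grimme treatment on that standard state comes to a 39.8 kcal/mol barrier in free energy (low modes after Grimme, 1 M) above the separated molecules at ωB97M-V/def2-TZVP//B3LYP-D3(BJ)/def2-SVP in the gas phase.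

Where does the step lead? The path ends with a 9.7 kcal/mol reaction energy in electronic energy between the minima at the two ends of the path at ωB97M-V/def2-TZVP//B3LYP-D3(BJ)/def2-SVP in the gas phase. The geometry level has a 16.7 kcal/mol reaction energy in electronic energy between the minima at the two ends of the path at B3LYP-D3(BJ)/def2-SVP in the gas phase. The separated molecules show a 5.2 kcal/mol reaction energy in electronic energy between the separate, relaxed molecules of the two sides at ωB97M-V/def2-TZVP//B3LYP-D3(BJ)/def2-SVP in the gas phase. The blind forecast of -3.0 kcal/mol for the reaction energy in electronic energy between the separate, relaxed molecules of the two sides at ωB97M-V/def2-TZVP//B3LYP-D3(BJ)/def2-SVP in the gas phase proved 8.2 kcal/mol too low.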